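Which bonds have to be made and broken between the labelled atoms of `[CH:7]#[N+:9][O-:1].CC(C)(C)[C:5](c1ncco1)=[S:6]>>CC(C)(C)[C@:5]1(c2ncco2)[O:1][N:9]=[CH:7][S:6]1`? The step drawn here, read from left to right, is a 1,3-dipolar cycloaddition of a nitrile oxide to a thiocarbonyl group. Start on the left, where you have two molecules. The first is the nitrile oxide `[CH:7]#[N+:9][O-:1]`: C7 bears one hydrogen and a triple bond to N9, N9 has a formal plus charge, and O1 has a formal minus charge. The second is `CC(C)(C)[C:5](=[S:6])c1ncco1`, and what do you find at its thiocarbonyl group? C5 is double-bonded to S6, and it carries a tert-butyl group and an oxazole ring, attached through the ring carbon between the ring nitrogen and the ring oxygen. Now look at the reacting ends: C7 and O1 are the two ends of the chain C7, N9, O1, and C5 and S6 are the two ends of the double bond. What is new on the right? C7-S6 forms, carbon to sulfur, and O1-C5 forms, oxygen to carbon, and you are left with one molecule, `CC(C)(C)[C@:5]1(c2ncco2)[O:1][N:9]=[CH:7][S:6]1`, which contains a five-membered ring. And what is gone? As drawn, no bond disappears outright, but S6-C5 drops to a single bond and the triple bond C7-N9 becomes a double bond. The formal charges on N9 and O1 are gone too. In the product, C5 is a stereocentre, drawn with one definite configuration.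

Everything here is at B3LYP-D3(BJ)/def2-SVP in the gas phase, the geometries and harmonic frequencies too; a reaction energy here is the product side's energy less the reactant side's, taken between the separate, relaxed molecules of the two sides; throughout this class two molecules become one; each species counts as an ideal gas at 1 atm, 298.15 K. The electronic reaction energy of this step, -37.7 kcal/mol, becomes -22.2 kcal/mol in free energy: the correction amounts to +15.5 kcal/mol. Two molecules end as one, so free motion has turned into vibration: the entropy term alone comes to +13.3 kcal/mol; zero-point energy and thermal enthalpy make up the other +2.2 kcal/mol of the correction. Over all 22,021 computed steps in which two molecules become one, whatever their class, none larger than 28 non-hydrogen atoms, the corrections have their median at +18.1 kcal/mol; +16.1 kcal/mol to +19.7 kcal/mol holds four in five; so a step of no known class is estimated by its electronic reaction energy plus 18.1 kcal/mol, with 2.0 kcal/mol as the margin. That count is mostly of cycloadditions, though, and a whole class of any kind can lie outside its margin, often at about 15 kcal/mol. The 71 steps counted for this class have their median correction at +16.5 kcal/mol, and four in five of the corrections lie between +15.3 kcal/mol and +18.0 kcal/mol; this step lies inside that range. The finer rule puts the reaction energy in free energy of a further step of the class at its electronic reaction energy plus 16.5 kcal/mol, margin 1.5 kcal/mol (how far that range reaches from its median); a margin here is on the correction alone, not on the reaction energy's own accuracy. Worked on this step, the rule by the count of molecules gives -19.6 kcal/mol; computed: -22.2 kcal/mol; 2.6 kcal/mol apart, outside the count's margin of 2.0 kcal/mol. The class's rule on this step: -37.7 kcal/mol plus 16.5 kcal/mol gives -21.2 kcal/mol, 1.0 kcal/mol from the computed -22.2 kcal/mol, inside the class's margin of 1.5 kcal/mol; of the two the class's rule lands nearer. This step's electronic reaction energy is better taken from ωB97M-V/def2-TZVP, which on the same geometries gives -45.6 kcal/mol.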